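`C/[N:9]=[N+:8](\C)[N-:1]C(=O)CC#N.C[C:6]#[CH:2]>>C[N:9]1[N:8](C)[N:1](C(=O)CC#N)[CH:2]=[C:6]1C`

`C/[N:9]=[N+:8](\C)[N-:1]C(=O)CC#N.CO[C:6]#[CH:2]>>CO[C:6]1=[CH:2][N:1](C(=O)CC#N)[N:8](C)[N:9]1C`

Taken from left to right as drawn, the one reaction is a 1,3-dipolar cycloaddition of an azimine to an alkyne and so is the other.

The single change between the two structures is the group on C6 of the alkyne: the methyl member has a methyl group there, the methoxy member a methoxy group. On the left-hand side of each reaction stand two molecules. One is the azimine, an open chain of three nitrogens, N9, N8 and N1, with a methyl group on N9, a methyl group on N8, and on N1 an acyl group that ends in a cyano group; N8 carries a formal plus charge and N1 a formal minus charge. The other is the alkyne, with the triple bond C6-C2 and a hydrogen on C2. On the right-hand side of each stands one molecule, a five-membered ring of N9, N8, N1, C2 and C6, with no formal charges. Two bonds are new in both members: N9-C6 and N1-C2. The double bond N9-N8 of the left-hand side is a single bond on the right, and the triple bond C6-C2 is a double bond. The changed group sits directly on C6, one of the atoms whose bonds change: on an alkyne carbon on the left, on a ring carbon bonded to N9 on the right. In the methoxy member its oxygen is the atom attached to C6.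

What is compared throughout is the electronic reaction energy in the gas phase; for both members the reaction energy is taken between the separate, relaxed molecules of the two sides, right-hand side less left-hand side; at neither level is a structure relaxed again: reactants and products stand as optimised at B3LYP-D3(BJ)/def2-SVP; a difference of 1.0 kcal/mol or less is too close to call; above that, the lower reaction energy is the more negative or less positive one.

The reaction energies at B3LYP/def2-SVP are -55.7 kcal/mol (the methyl member) and -65.0 kcal/mol (the methoxy member): a difference of 9.3 kcal/mol, and the methoxy member lies lower.

At B3LYP-D3(BJ)/def2-SVP, -62.0 kcal/mol is computed as the reaction energy of the methyl member, -71.2 kcal/mol as that of the methoxy member; the methoxy member's reaction energy is the lower of the two, by 9.2 kcal/mol.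

Run the methoxy member's reaction forwards and the methyl member's backwards, on paper: the energy of that exchange is the methoxy member's reaction energy less the methyl member's.

Between B3LYP/def2-SVP and B3LYP-D3(BJ)/def2-SVP the shifts in reaction energy are -6.3 kcal/mol for the methyl member, -6.2 kcal/mol for the methoxy member; the difference reads -9.3 kcal/mol at B3LYP/def2-SVP and -9.2 kcal/mol at B3LYP-D3(BJ)/def2-SVP and so changes by 0.1 kcal/mol.

In this class, where 570 pairs of 377 reactions are counted, the median sizes are 8.0 kcal/mol for the shift of a reaction energy and 0.4 kcal/mol for the change of a difference; in eight pairs out of ten the change stays at 0.9 kcal/mol or less; a lower member is named at B3LYP/def2-SVP in 460 pairs; at B3LYP-D3(BJ)/def2-SVP that member stays lower in 424, gives way in none, and the call is too close in 36; this pair is part of that count.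

If the pair is a new one of this class, the difference at B3LYP-D3(BJ)/def2-SVP can be put equal to the one at B3LYP/def2-SVP, a rule that is off by 0.9 kcal/mol or less eight times out of ten; the ranking is kept in 424 of 460 ranked pairs; single reaction energies are shifted at least twice as much, 8.0 kcal/mol against 0.4 kcal/mol in the median; agreement between the two settings is counted; the accuracy of either level is a separate matter.

This pair: a change of 0.1 kcal/mol in the difference, within the 0.9 kcal/mol that covers eight pairs in ten; the ranking is the same both times: the methoxy member lies lower at B3LYP/def2-SVP and at B3LYP-D3(BJ)/def2-SVP.

How often such an estimate holds was counted on some computed cases of the class; for further cases it may hold less often.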